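What could the forecaster see, and what stayed hidden? It had the drawn structures and the list of bonds that change. Every energy, length and charge stayed hidden. A sceptic begins with the same drawing, since that is all anyone can check by eye. The step as drawn is `C/[CH:5]=[N:6]/[CH:9]=[C:2](O)[OH:3]>>C[CH:5]1[NH:6][CH:9]1[C:2](O)=[O:3]`.

On the left, C5 carries a methyl group and a double bond to N6. N6 is joined to C9, and C9 has a double bond to C2. C2 bears two hydroxyl groups, one of which is O3 with its hydrogen H3. On the right, C5, N6 and C9 make a three-membered ring, the former H3 sits on N6, and C2 belongs to a carboxylic acid group attached to C9. So C9-C5 forms, N6-H3 forms and O3-H3 breaks. Meanwhile C2-O3 rises to a double bond, and both C2-C9 and C5-N6 drop to a single bond.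

What would someone reason from this alone? The forecaster reasoned that closing the small ring and moving the proton in one motion would each cost a good deal. It expected the barrier to carry both costs at once. The forecaster thought the ring would pay back only once the two chain ends were nearly bonded, so C9-C5 should be well along at the saddle point. It expected O3-H3 to be clearly stretched, with the proton on its way to N6. The forecaster concluded that the saddle point would look like the product, and that the transition state would be late.

Each of those claims needs a number, and each number needs its terms fixed. For the energies, the level is ωB97M-V/def2-TZVP//B3LYP-D3(BJ)/def2-SVP in the gas phase and the energies are given in electronic energy, unless something else is named; a barrier is counted from the minimum at the reactant end of the path.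

How high is the saddle point, and how much does the figure move with the method? Keeping the structures of the saddle point and of the minima on both sides as B3LYP-D3(BJ)/def2-SVP gave them, the barrier in electronic energy above the minimum at the reactant end of the path in the gas phase is 42.3 kcal/mol at B3LYP-D3(BJ)/def2-SVP, 41.0 kcal/mol at M06-2X/def2-TZVP and 40.0 kcal/mol at ωB97M-V/def2-TZVP. The blind forecast of 48.0 kcal/mol for the barrier in electronic energy above the minimum at the reactant end of the path at ωB97M-V/def2-TZVP//B3LYP-D3(BJ)/def2-SVP in the gas phase was 8.0 kcal/mol too high.

And what lies at the far end of the path? The calculation has a reaction energy of -20.5 kcal/mol in electronic energy between the minima at the two ends of the path at ωB97M-V/def2-TZVP//B3LYP-D3(BJ)/def2-SVP in the gas phase.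

Next comes the geometry. How close have the two ring carbons come? The optimised structures give C9-C5 measuring 1.51 Å at the product end of the path and C9-C5 measuring 1.82 Å at the transition state. The forecast of 2.05 Å for C9-C5 was 0.23 Å too long.

What about the proton on its oxygen? The path shows O3-H3 measuring 0.97 Å at the reactant end of the path and O3-H3 measuring 1.01 Å at the transition state. The forecast of 1.25 Å for O3-H3 was 0.24 Å too long.

The nitrogen side of that transfer also has to be checked, and there the calculation has N6-H3 measuring 1.85 Å and N6-H3 measuring 1.03 Å at the product end of the path.

Distances alone leave the sceptic wanting a second gauge, and its terms need fixing too: the charges are IAO charges and the bond orders are of Wiberg's kind, in the IAO basis, at B3LYP-D3(BJ)/def2-SVP. For the three bonds that form or break, the saddle point shows C9-C5 with a bond order of 0.46 at the transition state, N6-H3 with a bond order of 0.15 and O3-H3 with a bond order of 0.69. What of the three bonds that only change in order? The same structure has C2-C9 with a bond order of 1.39, C2-O3 with a bond order of 1.15 and C5-N6 with a bond order of 1.38. A direct pairing of two of these is available as well: the bond order of N6-H3 at the transition state, 0.15, is smaller than that of C9-C5, 0.46.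

Does charge shift on the way up? At the nitrogen the calculation has -0.24 e on N6 at the reactant end of the path and -0.48 e on N6 at the transition state. At the methyl-bearing carbon it has -0.01 e on C5 at the reactant end of the path and 0.13 e on C5 at the transition state.

Is there a sequence among the bonds, or any intermediate stop? The path has a single stage. Along the path C9-C5 changes before O3-H3, and along the path O3-H3 and N6-H3 change together. The path comes with a synchronicity of 0.59 at the transition state.

The remaining question is how far each bond has travelled at the saddle point. C9-C5 has made 49% of its change in bond order at the transition state. N6-H3 has made 16% of its change in bond order. O3-H3 has made 15% of its change in bond order. On average the three forming and breaking bonds stand at 27% of their change in bond order. The blind forecast that the transition state would be late does not hold: this is an early transition state.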